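`C[C:1](=O)[C:9]1(c2ccoc2)[CH:2]=[CH:8][CH:6]=[CH:7]1>>C[C:1](=O)[C@@H:2]1[C:9](c2ccoc2)=[CH:7][CH:6]=[CH:8]1`

`COC(=O)C[C:9]1([C:1](C)=O)[CH:2]=[CH:8][CH:6]=[CH:7]1>>COC(=O)C[C:9]1=[CH:7][CH:6]=[CH:8][C@@H:2]1[C:1](C)=O`

One class holds both reactions shown: taken from left to right as drawn, either one is a [1,5]-sigmatropic shift of an acyl group around a cyclopentadiene ring.

One group tells the two reactions apart: the substituent on C9, a 3-furyl ring in the 3-furyl member and a (methoxycarbonyl)methyl chain in the (methoxycarbonyl)methyl member. On the left-hand side of each reaction stands a cyclopentadiene whose ring carbon C9 carries both that substituent and an acetyl group. On the right-hand side stands an isomer in which the acetyl group, attached through C1, is bonded to the ring carbon C2, and C9 carries the substituent alone. In both members the new bond is C1-C2, and C1-C9 is lost. Within the ring, C9-C7 and C8-C6 each rise to a double bond, while C2-C8 and C6-C7 each drop to a single bond. The changed group stands directly on C9, an atom whose bonds change, on both sides. On the left-hand side it shares that atom with C1; on the right-hand side C1 is attached to C2, the ring neighbour of C9. In the 3-furyl member C9 is bonded to a carbon of the furan ring; in the (methoxycarbonyl)methyl member it is bonded to a methylene carbon that bears the ester group.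

Either member's reaction energy is a difference between the reactant and the product, each at its lowest located minimum: right-hand side less left-hand side; lower means more negative or less positive, and a lower member is named only where the two differ by more than 1.0 kcal/mol; what is compared throughout is the electronic reaction energy in the gas phase; reactants and products keep the structures optimised at B3LYP-D3(BJ)/def2-SVP, at whichever level their energy is computed.

The reaction energies at B3LYP-D3(BJ)/def2-SVP are -10.9 kcal/mol (the 3-furyl member) and -1.3 kcal/mol (the (methoxycarbonyl)methyl member), so that the 3-furyl member lies 9.6 kcal/mol lower.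

The 3-furyl member's reaction energy at B3LYP-D3(BJ)/def2-TZVP amounts to -10.8 kcal/mol, the (methoxycarbonyl)methyl member's to -1.4 kcal/mol: a difference of 9.4 kcal/mol, and the 3-furyl member lies lower.

The (methoxycarbonyl)methyl member's reaction energy less the 3-furyl member's equals the energy of an exchange on paper, in which the (methoxycarbonyl)methyl member's reaction runs forwards and the 3-furyl member's backwards.

Between B3LYP-D3(BJ)/def2-SVP and B3LYP-D3(BJ)/def2-TZVP the shifts in reaction energy are +0.1 kcal/mol for the 3-furyl member, -0.1 kcal/mol for the (methoxycarbonyl)methyl member; that takes the difference from +9.6 kcal/mol to +9.4 kcal/mol: a change of 0.2 kcal/mol.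

From 129 reactions of this class 155 pairs were formed and counted: the median shift of a reaction energy is 0.5 kcal/mol in size, the median change of a difference 0.2 kcal/mol; eight in ten differences change by 0.5 kcal/mol or less; ranking is possible at B3LYP-D3(BJ)/def2-SVP for 78 pairs: at B3LYP-D3(BJ)/def2-TZVP the ranking comes out the same in 73, opposite in none, too close to call in 5; this pair was itself counted.

If the pair is a new one of this class, the difference at B3LYP-D3(BJ)/def2-SVP is kept as the estimate at B3LYP-D3(BJ)/def2-TZVP, with 0.5 kcal/mol either way covering eight cases out of ten; the ranking is kept in 73 of 78 ranked pairs; one reaction energy alone shifts by 0.5 kcal/mol in the median, at least double the 0.2 kcal/mol of a difference; the counts compare one setting with the other and give no verdict on either level.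

Held against that rule, this pair's difference changes by 0.2 kcal/mol, within the rule's 0.5 kcal/mol; the ranking is the same both times: the 3-furyl member lies lower at B3LYP-D3(BJ)/def2-SVP and at B3LYP-D3(BJ)/def2-TZVP.

How often such an estimate holds was counted on some computed cases of the class; for further cases it may hold less often.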